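`C=[CH:9][C:2](=[O:6])/[CH:5]=[CH:4]/N`

Two bonds carry this rearrangement: C4-C9 forms and C2-C9 breaks. The starting material is `C=[CH:9][C:2](=[O:6])/[CH:5]=[CH:4]/N`. In it the carbonyl carbon C2 holds three neighbours: the oxygen O6, the vinyl carbon C9 on one side and the alkene carbon C5 on the other. C5 is doubly bonded to C4, and C4 bears the amino group. The product is `C=[CH:9][C@H:4](N)[CH:5]=[C:2]=[O:6]`. There the vinyl group sits on C4, which is now a stereocentre with four single bonds. C2 is left with only C5 and O6 as neighbours, each joined to it by a double bond.

Reading the two drawings side by side, the vinyl group moves from C2 across to C4. The C5-C4 bond drops to a single bond. The C2-C5 bond rises to a double bond. C2-O6 is drawn double on both sides. At the transition state C2, C5, C4 and C9 make up a ring of four atoms, and O6 hangs outside that ring.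

The drawings leave several things open. Where along the path does the top of the hill lie? How far apart are C4 and C9 at the start of the stretch in which the bonds change, and how long is C2-C9 there? How high is the barrier? And what does the molecule look like at the far end of that stretch?

Two conventions come in here. For the bonding figures, bond orders are Wiberg bond orders in the IAO basis and charges are IAO charges. For the energies, energies are given in electronic energy at B3LYP-D3(BJ)/def2-SVP in the gas phase, unless something else is named, and a barrier is counted from the minimum at the reactant end of the path.

Start at the reactant end and look at the migrating carbon C9 and its two partners. 4% into the stretch of the path in which the bonds change, the electronic energy at B3LYP-D3(BJ)/def2-SVP in the gas phase stands at 39.4 kcal/mol above the minimum at the reactant end of the path; C4-C9 is 2.37 Å long (bond order 0.05), C2-C9 is 1.54 Å long (0.93).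

The next thing to look for is the summit. On its location, the transition state lies at 48% of the stretch of the path in which the bonds change. As for its character, judged by how far the bond changes have come, the transition state is central. The two bonds of the vinyl shift can each be followed to their midpoint. For the new bond, C4-C9 is half changed at 51% of the stretch of the path in which the bonds change. For the old one, C2-C9 is half changed at 52% of that stretch. On the overall course, the path runs in one stage.

How high is the hill? The path's own summit corresponds to a barrier of 64.9 kcal/mol in electronic energy above the minimum at the reactant end of the path at B3LYP-D3(BJ)/def2-SVP in the gas phase. A single-point energy on the same geometries yields a barrier of 67.1 kcal/mol in electronic energy above the minimum at the reactant end of the path at ωB97M-V/def2-TZVP//B3LYP-D3(BJ)/def2-SVP in the gas phase.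

What remains is the product end, where the question is again where C9 stands relative to C4 and to C2. 99% into the stretch of the path in which the bonds change, the electronic energy at B3LYP-D3(BJ)/def2-SVP in the gas phase stands at 28.6 kcal/mol above the minimum at the reactant end of the path; C4-C9 is 1.58 Å long (bond order 0.95), C2-C9 is 2.29 Å long (0.06).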